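Start with what the drawing can vouch for, in `COC(=O)[N-:4][N+:6](C)=[CH2:9].FC(F)C[C:8]#[CH:1]>>COC(=O)[N:4]1[N:6](C)[CH2:9][CH:1]=[C:8]1CC(F)F`. N4 bears the formal negative charge and an ester-type group. N6 bears the formal positive charge and a methyl group. C9 is an unsubstituted methylene end. On the other molecule, C8 bears a difluoroethyl chain and C1 bears a hydrogen.

As drawn, from left to right, this step is a 1,3-dipolar cycloaddition of an azomethine imine to an alkyne.

Partner A is `[CH2:9]=[N+:6](C)[N-:4]C(=O)OC`, which bears N4, N6 and C9, and partner B is `[CH:1]#[C:8]CC(F)F`, which bears C1 and C8.

What has to change? Two bonds form, C9-C1 and N4-C8. C9-N6 drops to a single bond, and the triple bond of partner B ends as a double bond. The product holds a five-membered ring.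

What might one infer before any calculation? The forecaster reasoned that the ester-type group would spread the negative charge of N4 and make that nitrogen a less aggressive nucleophile. It reasoned that the chain on C8 would polarize the triple bond and leave C1 the more electrophilic site. The forecaster concluded that C9-C1 should be further along at the transition state and that N4-C8 should lag. The forecaster judged that the remote fluorines would activate the alkyne weakly and that the ester-type group would deactivate the dipole at nitrogen. It guessed a figure for the barrier and one for each forming distance.

How long are the forming bonds at the saddle point? The optimised structure, with a single imaginary frequency of 368i cm-1, has lengths of 2.19 Å for C9-C1 and 2.46 Å for N4-C8 at the transition state. The forecast of 2.15 Å for C9-C1 is 0.04 Å shorter than the calculated value and counts as a hit. For the nitrogen-carbon contact, the forecast of 2.40 Å for N4-C8 is 0.06 Å shorter than the calculated value and counts as a hit. The other end of the path has C9-C1 measuring 1.51 Å at the product end of the path and N4-C8 measuring 1.42 Å.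

Lengths alone leave open how far each bond has come, and that needs a defined measure. Here bond orders are Wiberg bond orders in the IAO basis and charges are IAO charges, at B3LYP-D3(BJ)/def2-SVP. The saddle point carries a C9-C1 bond order of 0.32 at the transition state and an N4-C8 bond order of 0.18. C9-C1 has covered 31% of the way to its product bond order, and N4-C8 has covered 17% of the way to its product bond order. As for the sequence, along the path N4-C8 lags behind C9-C1. The blind forecast that C9-C1 would be further along than N4-C8 at the transition state has the numbers leaning in its favour: they put C9-C1 ahead, though not by enough on every measure for a firm call. On average the two forming bonds stand at 24% of their change in bond order at the transition state, and the saddle point is early. Is there an intermediate to look for? Along the path the bonds change in one stage.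

Has charge passed from one partner to the other by this point? The structure holds a net charge of 0.01 e on partner A at the transition state and a net charge of -0.01 e on partner B at the transition state. And the frontier orbitals? The gap from the HOMO of partner B to the LUMO of partner A at B3LYP-D3(BJ)/def2-SVP, 6.3 eV, is smaller than the gap from the HOMO of partner A to the LUMO of partner B at B3LYP-D3(BJ)/def2-SVP, 6.8 eV.

Now the energies, and their convention needs stating. The setting, unless another is named: electronic energy, ωB97M-V/def2-TZVP//B3LYP-D3(BJ)/def2-SVP, the gas phase, with a barrier measured from the separated molecules. How high is the climb? The calculation gives a barrier that comes to 3.7 kcal/mol in electronic energy above the separated molecules at ωB97M-V/def2-TZVP//B3LYP-D3(BJ)/def2-SVP in the gas phase. The blind forecast of 16.0 kcal/mol for the barrier in electronic energy above the separated molecules at ωB97M-V/def2-TZVP//B3LYP-D3(BJ)/def2-SVP in the gas phase lies 12.3 kcal/mol over the calculated value.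

What does it cost to bend each partner? Partner A takes 13.2 kcal/mol of electronic energy to distort partner A into its transition-state shape at B3LYP-D3(BJ)/def2-SVP in the gas phase. Partner B takes 8.8 kcal/mol of electronic energy to distort partner B into its transition-state shape at B3LYP-D3(BJ)/def2-SVP in the gas phase. Against these costs stands an electronic interaction energy of -24.4 kcal/mol between the two distorted partners at the transition state at B3LYP-D3(BJ)/def2-SVP in the gas phase.

Where does the step end? Its two sides are separated by a reaction energy of -69.4 kcal/mol in electronic energy between the separate, relaxed molecules of the two sides at ωB97M-V/def2-TZVP//B3LYP-D3(BJ)/def2-SVP in the gas phase.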